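Here is the step I am looking at, `CC(C)[C:5](=O)[C@:1]1(C)[CH:9]=[CH:2][CH:3]=[CH:4]1>>CC(C)[C:5](=O)[C@H:9]1[C:1](C)=[CH:4][CH:3]=[CH:2]1`: how high is its barrier, and what does its transition state look like?

The forecaster pictured C5 bridging the ring edge between C1 and C9 at the transition state.

The step drawn here, read from left to right, is a [1,5]-sigmatropic shift of an acyl group around a cyclopentadiene ring.

Let us read the drawing slowly, since everything else rests on it. In the reactant, C1 is the saturated carbon of a five-membered carbon ring. It carries both a methyl group and the isobutyryl group, whose carbonyl carbon is C5. Its neighbour C9 bears one hydrogen and belongs to the diene. C5-C1 breaks and C5-C9 forms. In the product, C9 is the saturated ring carbon, holding its hydrogen and the acyl group, while C1 is an alkene carbon with the methyl group on it. C1-C4 and C2-C3 rise to double bonds, and C9-C2 and C3-C4 drop to single bonds.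

Now for the reasoning of somebody who has only these structures in hand. The forecaster thought that acyl groups were unusually mobile migrants in this setting. It reasoned that the carbonyl carbon was electron-poor and that its pi system could overlap with the diene framework in the bridging transition state. The barrier should then lie well below that of a plain alkyl group and somewhat below that of hydrogen. The forecaster judged that the isopropyl group on the ketone would change the electronics very little. For the geometry, the forecaster expected both partial bonds to be long for a bridging carbon. C5-C1 should be a little shorter than C5-C9 at the transition state. The transition state itself should be central for a pericyclic shift of this sort.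

Keep those points in mind, and we can go through them one at a time with the calculation beside us. Your first question was about height, so we need a convention for energies. Here it is: barriers are counted from the reactant at its lowest located minimum; unless something else is named they are given in enthalpy, in the gas phase, at ωB97M-V/def2-TZVP//B3LYP-D3(BJ)/def2-SVP.

The calculation arrives at a barrier in enthalpy above the reactant at its lowest located minimum at ωB97M-V/def2-TZVP//B3LYP-D3(BJ)/def2-SVP in the gas phase that comes to 19.9 kcal/mol. The blind forecast of 19.0 kcal/mol for the barrier in enthalpy above the reactant at its lowest located minimum at ωB97M-V/def2-TZVP//B3LYP-D3(BJ)/def2-SVP in the gas phase lies 0.9 kcal/mol under the calculated value and counts as a hit. For the overall step there is a reaction energy in enthalpy between the separate, relaxed molecules of the two sides at ωB97M-V/def2-TZVP//B3LYP-D3(BJ)/def2-SVP in the gas phase that comes to -2.0 kcal/mol.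

Your second question takes us to the saddle point, which has a single imaginary frequency of 488i cm-1. Of the stretching of the two forming and breaking bonds in the imaginary mode, C5-C9 makes up 51%.

Take the bond being made. It ends at a C5-C9 distance of 1.54 Å at the product end of the path, and the optimised saddle point has a C5-C9 distance of 1.93 Å at the transition state. The forecast of 2.28 Å for C5-C9 is 0.35 Å longer than the calculated value.

Its partner starts from a C5-C1 distance of 1.56 Å at the reactant end of the path and stands at a C5-C1 distance of 1.94 Å at the transition state. The forecast of 2.15 Å for C5-C1 is 0.21 Å longer than the calculated value. Set side by side, C5-C9 at the transition state, 1.93 Å, and C5-C1, 1.94 Å, are about the same.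

Distances are one measure, and bond orders are another, so a word on how we count them. Charges are IAO charges and bond orders are Wiberg bond orders in the IAO basis, at B3LYP-D3(BJ)/def2-SVP. The two bonds at the migrating carbon show a C5-C9 bond order of 0.41 at the transition state and a C5-C1 bond order of 0.41. Around the ring stand a C1-C4 bond order of 1.31 and a C2-C3 bond order of 1.41. Beside them come a C9-C2 bond order of 1.36 and a C3-C4 bond order of 1.44.

How far has each bond come? C5-C9 has covered 43% of the way to its product bond order, and C5-C1 has covered 55% of the way to its product bond order. The two forming and breaking bonds have made 49% of their change in bond order on average, and the step has a synchronicity of 0.87 at the transition state. The path has a single stage.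

That leaves the look of the transition state: the blind forecast that the transition state would be central holds: the saddle point is central.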